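`COC(=O)O[C:3]1=[CH:2][CH:1]=[CH:6][C@:8]1(C)[C:4](=O)OC`

Look for two bonds, C4-C6 that has to be made and C4-C8 that has to be broken, in this reaction: `COC(=O)O[C:3]1=[CH:2][CH:1]=[CH:6][C@:8]1(C)[C:4](=O)OC>>COC(=O)O[C:3]1=[C:8](C)[C@@H:6]([C:4](=O)OC)[CH:1]=[CH:2]1`. As drawn, from left to right, this step is a [1,5]-sigmatropic shift of an acyl group around a cyclopentadiene ring.

What is the reactant? It is a cyclopentadiene ring of five carbons, C3, C2, C1, C6 and C8, with its two double bonds drawn between C3 and C2 and between C1 and C6. C8 is the one saturated ring carbon and the stereocentre of the molecule. It has four carbon neighbours: the ring atoms C3 and C6, a methyl group, and C4, the carbonyl carbon of a methyl ester group. What sits on the remaining ring atoms? C3 carries the oxygen of a methyl carbonate group, and C2, C1 and C6 carry one hydrogen each.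

Where does the ester group go? C6 is the ring neighbour of C8, and C4 has to arrive there. C4-C8 breaks and C4-C6 forms in the same step, and C4 keeps its carbonyl oxygen and its methoxy group. What happens to the ring bonds? Four of them change as drawn: C8-C3 rises to a double bond, C1-C2 rises to a double bond, C6-C1 drops to a single bond, and C2-C3 drops to a single bond. The methyl group and the methyl carbonate group keep all their bonds.

What is new in the product? C6 is now the saturated ring carbon and the stereocentre, bearing the ester group and one hydrogen, and C8 is now a doubly bonded ring carbon with its methyl group as its one substituent.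

Both barriers are electronic energies in the gas phase, counted from the reactant at its lowest located minimum, on geometries from B3LYP-D3(BJ)/def2-SVP. This step's barrier reads 29.7 kcal/mol at B3LYP/def2-SVP and 29.3 kcal/mol at B3LYP-D3(BJ)/def2-SVP, a move by -0.4 kcal/mol. For that change the class's median is +0.3 kcal/mol over 60 steps computed alike; eight of ten lie between -0.4 kcal/mol and +1.2 kcal/mol; this step lies at the lower edge of that span. Between B3LYP/def2-SVP and B3LYP-D3(BJ)/def2-SVP the class's median move is small, +0.3 kcal/mol: on a next step of this class computed alike it is the allowance that counts: 0.9 kcal/mol around the barrier at B3LYP/def2-SVP with the median added, as in eight of ten or more of these steps. This step's own sum, 30.0 kcal/mol, misses its barrier at B3LYP-D3(BJ)/def2-SVP by 0.7 kcal/mol: within the allowance.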